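The question is how high the barrier of the step `CCC[C:2](/[CH:5]=[CH:8]\[CH:6]=[CH2:9])=[C:4]=O>>CCC[C:2]1=[CH:5][CH:8]=[CH:6][CH2:9][C:4]1=O` stands, and how far that number differs from level to level when the saddle point and the minima stay as they are and only the energy is taken anew.

C4-C9 is the one new bond: it joins the ketene carbon C4 to the methylene end C9 of the chain. C2-C5 rises to a double bond, and C8-C6 rises to a double bond. C4-C2 drops to a single bond, C5-C8 drops to a single bond, and C6-C9 drops to a single bond. Reading around the drawn product, the ring holds six atoms: C2, C5, C8, C6, C9 and C4. C2 carries the propyl group on both sides of the arrow, and C4 carries its oxygen on both sides. The step drawn here, read from left to right, is a six-electron ring closure of a dienylketene to a cyclohexa-2,4-dienone.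

The saddle point and the minima on both sides were optimised at B3LYP-D3(BJ)/def2-SVP, and every other level here is a single point on those geometries. Two questions are open. What does each other level do to the barrier? And what does the reaction energy come to at each level?

Barriers are counted from the reactant at its lowest located minimum; unless something else is named they are given in electronic energy, in the gas phase, at B3LYP-D3(BJ)/def2-SVP.

The first shift concerns one term of the energy: at B3LYP-D3(BJ)/def2-SVP, in electronic energy, the D3(BJ) dispersion term lowers the barrier, counted from the reactant at its lowest located minimum, by 2.0 kcal/mol. Next comes a change of basis set alone: set against B3LYP-D3(BJ)/def2-SVP, B3LYP-D3(BJ)/6-31G(d)//B3LYP-D3(BJ)/def2-SVP moves the barrier, counted from the reactant at its lowest located minimum, by 0.4 kcal/mol, which counts as about the same, both in electronic energy in the gas phase. Then comes a level that differs in both functional and basis set: set against B3LYP-D3(BJ)/def2-SVP, PBE0-D3(BJ)/def2-TZVP//B3LYP-D3(BJ)/def2-SVP moves the barrier, counted from the reactant at its lowest located minimum, by 0.0 kcal/mol, which counts as about the same, both in electronic energy in the gas phase. The last of the shifts comes with one further change of both: set against B3LYP-D3(BJ)/def2-SVP, ωB97M-V/def2-TZVP//B3LYP-D3(BJ)/def2-SVP raises the barrier, counted from the reactant at its lowest located minimum, by 2.6 kcal/mol, both in electronic energy in the gas phase.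

What, then, are the barriers themselves, taken in the same order of levels? With the saddle point and the minima on both sides kept as optimised at B3LYP-D3(BJ)/def2-SVP, the barrier in electronic energy above the reactant at its lowest located minimum in the gas phase comes to 9.6 kcal/mol at B3LYP-D3(BJ)/def2-SVP, 11.6 kcal/mol at B3LYP/def2-SVP, 9.2 kcal/mol at B3LYP-D3(BJ)/6-31G(d), 9.6 kcal/mol at PBE0-D3(BJ)/def2-TZVP and 12.2 kcal/mol at ωB97M-V/def2-TZVP.

Now the two ends of the step, the product `CCCC1=CC=CCC1=O` set against the reactant `C=C/C=C\C(=C=O)CCC`. What does the step come to from end to end? The reaction energies open with a reaction energy in electronic energy between the separate, relaxed molecules of the two sides at B3LYP-D3(BJ)/def2-SVP in the gas phase that comes to -29.6 kcal/mol. Next stands a reaction energy in electronic energy between the separate, relaxed molecules of the two sides at B3LYP/def2-SVP//B3LYP-D3(BJ)/def2-SVP in the gas phase that comes to -28.9 kcal/mol. After it comes a reaction energy in electronic energy between the separate, relaxed molecules of the two sides at B3LYP-D3(BJ)/6-31G(d)//B3LYP-D3(BJ)/def2-SVP in the gas phase that comes to -30.4 kcal/mol. The calculation then arrives at a reaction energy in electronic energy between the separate, relaxed molecules of the two sides at PBE0-D3(BJ)/def2-TZVP//B3LYP-D3(BJ)/def2-SVP in the gas phase that comes to -31.1 kcal/mol. The last entry is a reaction energy in electronic energy between the separate, relaxed molecules of the two sides at ωB97M-V/def2-TZVP//B3LYP-D3(BJ)/def2-SVP in the gas phase that comes to -30.3 kcal/mol.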